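Bonds to make and break, by label, in `C/[CH:3]=[CH:2]/Br.N#Cc1ccc([C:1](=[O:10])[O:5][OH:6])cc1>>C[C@H:3]1[C@H:2](Br)[O:6]1.N#Cc1ccc([C:1]([OH:10])=[O:5])cc1`: C3-O6, C2-O6 and H6-O10 form, O6-H6 and O6-O5 break. O6 leaves the peracid and bridges C3 and C2, while H6 moves over to O10. The drawings also show C3-C2 dropping to a single bond, O5-C1 rising to a double bond and C1-O10 dropping to a single bond. The product `C[C@@H:3]1[O:6][C@H:2]1Br` is a three-membered ring of C3, C2 and O6. The bromine stays on C2 and the methyl group stays on C3. In the other product, `N#Cc1ccc(C(=O)O)cc1`, the cyano group on the benzene ring takes part in none of these changes.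

As drawn, from left to right, this step is an epoxidation of an alkene by a peracid (the Prilezhaev reaction).

The saddle point and the minima on both sides were optimised at B3LYP-D3(BJ)/def2-SVP in the gas phase; every other level in these notes is a single point on those structures. Three things to pin down for later use. How high is the barrier at the level of the optimisation? What is the energy between the two sides of the step? And how far do those numbers differ at the other levels?

The setting, unless another is named: electronic energy, B3LYP-D3(BJ)/def2-SVP, the gas phase; a barrier is measured from the separated molecules. For this saddle point the calculation gives a barrier above the separated molecules, in electronic energy at B3LYP-D3(BJ)/def2-SVP in the gas phase that comes to 12.5 kcal/mol. Between reactants and products it finds a reaction energy between the separate, relaxed molecules of the two sides, in electronic energy at B3LYP-D3(BJ)/def2-SVP in the gas phase that comes to -51.0 kcal/mol.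

Next comes B3LYP-D3(BJ)/6-31G(d), which differs from the level of the optimisation in its basis set. This single point yields a barrier above the separated molecules, in electronic energy at B3LYP-D3(BJ)/6-31G(d)//B3LYP-D3(BJ)/def2-SVP in the gas phase that comes to 11.2 kcal/mol. For the two sides of the step it has a reaction energy between the separate, relaxed molecules of the two sides, in electronic energy at B3LYP-D3(BJ)/6-31G(d)//B3LYP-D3(BJ)/def2-SVP in the gas phase that comes to -49.7 kcal/mol. In electronic energy in the gas phase, the change from B3LYP-D3(BJ)/def2-SVP to B3LYP-D3(BJ)/6-31G(d)//B3LYP-D3(BJ)/def2-SVP lowers the barrier, counted from the separated molecules, by 1.3 kcal/mol.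

Then a change of functional: ωB97X-D/def2-SVP keeps the basis set of the optimisation. This single point assigns the saddle point a barrier above the separated molecules, in electronic energy at ωB97X-D/def2-SVP//B3LYP-D3(BJ)/def2-SVP in the gas phase that comes to 22.6 kcal/mol. For the two sides of the step it has a reaction energy between the separate, relaxed molecules of the two sides, in electronic energy at ωB97X-D/def2-SVP//B3LYP-D3(BJ)/def2-SVP in the gas phase that comes to -56.2 kcal/mol. In electronic energy in the gas phase, the change from B3LYP-D3(BJ)/def2-SVP to ωB97X-D/def2-SVP//B3LYP-D3(BJ)/def2-SVP raises the barrier, counted from the separated molecules, by 10.1 kcal/mol.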